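`CC(=O)OC[C:8](COC(C)=O)=[CH:5][CH2:7][N:6]=[N+:3]=[N-:9]`

Two acetoxymethyl groups sit on C8 in the step as drawn: `CC(=O)OC[C:8](COC(C)=O)=[CH:5][CH2:7][N:6]=[N+:3]=[N-:9]>>CC(=O)OC[C:8](COC(C)=O)([CH:5]=[CH2:7])[N:9]=[N+:3]=[N-:6]`. The step drawn here, read from left to right, is a [3,3]-sigmatropic shift of an allylic azide (Winstein rearrangement). Each of those groups is a methylene carbon carrying the oxygen of an acetate ester. C8 is an alkene carbon with no hydrogen, joined by its double bond to C5, which carries one hydrogen. C5 is bonded to C7, a methylene carbon, and C7 holds the azide through N6. Along the azide the nitrogens run N6, N3, N9: N3 is the central atom with the formal plus charge, and N9 is the end atom with the formal minus charge. In the step, N9-C8 forms, joining the end nitrogen to the alkene carbon that holds the acetoxymethyl groups, and N6-C7 breaks, freeing the methylene carbon from the azide. C5-C8 drops to a single bond and C7-C5 rises to a double bond. The product `[CH2:7]=[CH:5][C:8](COC(C)=O)(COC(C)=O)[N:9]=[N+:3]=[N-:6]` has a new vinyl group made of C5 and C7, with C7 as its terminal methylene. C8 now bears four groups: the azide through N9, the vinyl group and the two acetoxymethyl groups. N6 is now the end atom of the azide, with the formal minus charge. Electronic energies in the gas phase, barriers from the reactant at its lowest located minimum; both levels on geometries from B3LYP-D3(BJ)/def2-SVP. 24.0 kcal/mol at B3LYP-D3(BJ)/def2-SVP, 26.3 kcal/mol at ωB97M-V/def2-TZVP: this step's barrier moves by +2.3 kcal/mol between the two. Computed alike, 141 steps of its class show a median move of +2.3 kcal/mol; eight of ten are found in the span from +1.5 kcal/mol to +3.1 kcal/mol: this step lies inside that span. The class's median added to the barrier at B3LYP-D3(BJ)/def2-SVP estimates the barrier at ωB97M-V/def2-TZVP for a next step computed alike, 0.8 kcal/mol being the allowance: in eight of ten cases or more a counted step stayed within the allowance. This step's own barriers, 24.0 kcal/mol at B3LYP-D3(BJ)/def2-SVP and 26.3 kcal/mol at ωB97M-V/def2-TZVP, differ by 2.3 kcal/mol; the sum comes to 26.3 kcal/mol with the median, 0.0 kcal/mol away: within the allowance. This step is one of the 141 steps counted.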